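`COc1ccccc1[C@:5]1(C(F)(F)F)[CH2:6][C:7](=O)[O:2]1`

C5 in `COc1ccccc1[C@:5]1(C(F)(F)F)[CH2:6][C:7](=O)[O:2]1` carries a trifluoromethyl group and a benzene ring with a methoxy group on the carbon ortho to the point of attachment. C6, next to it, is a methylene with two hydrogens, and C7 carries a carbonyl oxygen. The whole change as drawn is `COc1ccccc1[C@:5]1(C(F)(F)F)[CH2:6][C:7](=O)[O:2]1>>COc1ccccc1[C:5](C(F)(F)F)=[CH2:6].O=[C:7]=[O:2]`. The step drawn here, read from left to right, is a loss of carbon dioxide from a beta-lactone ([2+2] cycloreversion to an alkene).

The starting molecule is a single neutral compound, a lactone whose ring has four members: three carbons and one oxygen. C5 is a stereocentre, drawn with one defined configuration, and its four partners are the trifluoromethyl carbon, the aryl carbon, O2 and C6. O2 is the ring oxygen of the ester, bonded to C5 and C7. C7 is the ester carbonyl carbon, and its third partner is C6. On the product side stand two separate molecules. One is the alkene `[CH2:6]=[C:5](c1ccccc1OC)C(F)(F)F`, with a terminal methylene at C6 and with the trifluoromethyl group and the aryl ring both on C5. The stereocentre is gone here, as C5 has three partners in the alkene. The other molecule is carbon dioxide, `O=[C:7]=[O:2]`, made up of C7, O2 and the carbonyl oxygen of the lactone. Two bonds break: C6-C7 and C5-O2. Neither product holds a bond between two atoms that were unbonded in the lactone. C6-C5 rises to a double bond, and O2-C7 rises to a double bond.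

The geometries come from B3LYP-D3(BJ)/def2-SVP and stay the same at both levels; the comparison is of electronic energies in the gas phase; each reaction energy is taken between the separate, relaxed molecules of the two sides. This step's reaction energy reads -12.1 kcal/mol at B3LYP/def2-SVP and -7.6 kcal/mol at B3LYP-D3(BJ)/def2-SVP: the reaction energy shifts by +4.5 kcal/mol. Within the class, over 172 counted steps, the shift has a median of +4.2 kcal/mol, eight of ten from +3.4 kcal/mol to +4.8 kcal/mol; among those counted, this step lies inside that span. On a further step of the class, the estimate of the reaction energy at B3LYP-D3(BJ)/def2-SVP is the value at B3LYP/def2-SVP plus 4.2 kcal/mol, give or take 0.8 kcal/mol, as far as that span reaches from the median; what the margin covers is the shift's spread among the counted steps, not the error of either level. Worked on this step, -12.1 kcal/mol plus 4.2 kcal/mol makes -7.9 kcal/mol; the value computed at B3LYP-D3(BJ)/def2-SVP is -7.6 kcal/mol; the two values lie 0.3 kcal/mol apart, inside the margin.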